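`C[C:1](=[O:3])[C@H:5](c1ccccn1)[SiH3:9]`

I start with C5. It carries a silyl group through Si9, a pyridyl ring and one hydrogen, and it is bonded to C1. C1 carries a methyl group and the carbonyl oxygen O3. So the silicon sits on the carbon next to the carbonyl carbon. I write the step down: `C[C:1](=[O:3])[C@H:5](c1ccccn1)[SiH3:9]>>C/[C:1]([O:3][SiH3:9])=[CH:5]\c1ccccn1`. I compare the two sides. On the right, Si9 sits on O3. C1 keeps its methyl group and C5 keeps its ring. Si9-O3 forms. Si9-C5 breaks. C1-O3 drops to a single bond. C5-C1 rises to a double bond. As drawn, from left to right, this step is a 1,3-shift of a silyl group from carbon to oxygen.

What would one make of this from the structures alone? The forecaster pictured silicon bridging C5 and O3 with partial bonds to both. The forecaster reasoned that the pyridyl ring would stabilize negative charge on C5 as the silicon departs. It expected the ring to bring the barrier down compared with an unsubstituted analogue. The forecaster thought the methyl group on C1 would slightly stabilize positive character on the carbonyl carbon. It argued that the bridged geometry would still cost energy. The forecaster reasoned that silicon could accept a fifth partner before releasing one. It expected the new Si9-O3 bond to lead and Si9-C5 to trail. A balanced bridged arrangement should put the transition state near the middle of the path. The forecaster expected one transition state, no intermediate and a path in one stage.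

Now I follow the path. Unless something else is named, barriers are counted from the minimum at the reactant end of the path and given in electronic energy, in the gas phase, at B3LYP-D3(BJ)/def2-SVP. By bond order is meant the Wiberg bond order in the IAO basis, by charge the IAO charge. I fix on Si9-O3 and Si9-C5. Once 24% of the stretch of the path in which the bonds change lies behind, the electronic energy at B3LYP-D3(BJ)/def2-SVP in the gas phase has come to 13.3 kcal/mol above the minimum at the reactant end of the path; Si9-O3 measures 2.25 Å (bond order 0.16), Si9-C5 measures 2.02 Å (0.75).

Where does the transition state lie? The transition state comes at 55% of the stretch of the path in which the bonds change. The blind forecast that the transition state would be central holds: the two forming and breaking bonds have made 55% of their change in bond order at the transition state, on average: by that measure (under 40% early, over 60% late) it is central; where it lies on the way, in per cent of the stretch, is another measure.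

How high is that saddle? The calculation gives a 22.5 kcal/mol barrier at ωB97M-V/def2-TZVP//B3LYP-D3(BJ)/def2-SVP in the gas phase, in electronic energy, above the minimum at the reactant end of the path. The path itself carries a 24.9 kcal/mol barrier at B3LYP-D3(BJ)/def2-SVP in the gas phase, in electronic energy, above the minimum at the reactant end of the path. The blind forecast of 28.0 kcal/mol for the barrier in electronic energy above the minimum at the reactant end of the path at B3LYP-D3(BJ)/def2-SVP in the gas phase was 3.1 kcal/mol too high.

Do Si9-O3 and Si9-C5 change together or one after the other? Si9-O3 is half changed at 52% of the stretch of the path in which the bonds change. Si9-C5 is half changed at 53% of that stretch. The blind forecast that Si9-O3 would change before Si9-C5 along the path stays open: the calculation does not settle it.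

How many stages does the path have? The forecast that the path would run in one stage holds: the path has a single stage.

I return to Si9-O3 and Si9-C5. Once 99% of the stretch of the path in which the bonds change lies behind, the electronic energy at B3LYP-D3(BJ)/def2-SVP in the gas phase has come to 5.5 kcal/mol above the minimum at the reactant end of the path; Si9-O3 measures 1.73 Å (bond order 0.74), Si9-C5 measures 2.69 Å (0.04). The point at 99% of that stretch is not the path's end: its energy stands 15.5 kcal/mol above the minimum at the product end of the path. Between the two ends the calculation gives a reaction energy of -10.0 kcal/mol at B3LYP-D3(BJ)/def2-SVP in the gas phase, in electronic energy, between the minima at the two ends of the path.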